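`O=[c:1]1[o:6][c:5](-c2ccc(-c3ccco3)s2)[n:4][s:2]1`

Two bonds to track in this step, C5-O6 and S2-C1: `O=[c:1]1[o:6][c:5](-c2ccc(-c3ccco3)s2)[n:4][s:2]1>>O=[C:1]=[O:6].c1coc(-c2ccc([C:5]#[N+:4][S-:2])s2)c1`. As drawn, from left to right, this step is a loss of carbon dioxide from a 1,3,4-oxathiazol-2-one to a nitrile sulfide. Both bonds are gone on the product side, and no bond joins a pair of atoms that were unbonded on the left. The left side is one molecule, `O=[c:1]1[o:6][c:5](-c2ccc(-c3ccco3)s2)[n:4][s:2]1`, built on a five-membered ring of two carbons, one oxygen, one nitrogen and one sulfur. By label, C1 is bonded to S2 and O6 and also carries a carbonyl oxygen outside the ring, which has no label of its own. O6 is bonded to C5, C5 to N4, and N4 to S2. C5 carries a thiophene ring, attached through a carbon next to the thiophene sulfur. The other carbon next to that sulfur carries a furan ring, attached through a carbon next to the furan oxygen. N4 and S2 carry no substituent. The right side is two separate molecules. One is carbon dioxide, `O=[C:1]=[O:6]`, where C1 is drawn with a double bond to each of its two oxygens, so C1-O6 is a double bond here. The other is the nitrile sulfide, `[S-:2][N+:4]#[C:5]c1ccc(-c2ccco2)s1`, where C5 still bears the thiophene, C5-N4 is drawn as a triple bond, and N4 is singly bonded to S2. That drawing puts a formal positive charge on N4 and a formal negative charge on S2, while the reactant is drawn with no formal charges. The energies are electronic, in the gas phase; a reaction energy is the difference between the separate, relaxed molecules of the two sides; only the level of the energy changes: the geometries are those of B3LYP-D3(BJ)/def2-SVP. This step's reaction energy reads 8.5 kcal/mol at B3LYP/def2-SVP and 13.3 kcal/mol at B3LYP-D3(BJ)/def2-SVP: a shift of +4.8 kcal/mol. Within the class, over 261 counted steps, the median shift is +4.8 kcal/mol, with eight of ten between +4.5 kcal/mol and +5.3 kcal/mol; among those counted, this step lies inside that span. With a further step of this class in hand, the estimate of the reaction energy at B3LYP-D3(BJ)/def2-SVP is the value at B3LYP/def2-SVP plus 4.8 kcal/mol, allowing 0.5 kcal/mol, as far as that span reaches from the median; it is the shift's spread that the margin measures: how near either level comes to the true value is another matter. Worked on this step, 8.5 kcal/mol plus 4.8 kcal/mol makes 13.3 kcal/mol: the value at B3LYP-D3(BJ)/def2-SVP, to the tenth.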